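`[H]/N=C(/C)[N@H+:7]([O-:1])[CH3:4]`

One group separates the two structures: N7 of `[H]/N=C(/C)[N@@H+:7]([CH3:4])[O-:1]` bears a 1-iminoethyl group, and N7 of `CC(C)[N@@H+:7]([CH3:4])[O-:1]` bears an isopropyl group. Nothing else differs. In each, N7 also carries a hydrogen, the methyl carbon C4 and the oxygen O1, with a formal plus on N7 and a formal minus on O1. In `[H]/N=C(/C)[N@H+:7]([O-:1])[CH3:4]>>[H]/N=C(/C)[NH:7][O:1][CH3:4]` the methyl carbon C4 passes from N7 to O1: C4-O1 forms and C4-N7 breaks. The isopropyl member does the same in `CC(C)[N@H+:7]([O-:1])[CH3:4]>>CC(C)[NH:7][O:1][CH3:4]`. The varied group therefore sits directly on an atom that loses a bond, and not on the atom that gains one.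

What has to be known? Does a change at N7 touch the barrier at all, and in which direction? Does it leave a trace at the transition state, and on which atoms?

An energy means little until its terms are plain. The level is ωB97M-V/def2-TZVP//B3LYP-D3(BJ)/def2-SVP in the gas phase and the energies are given in electronic energy, unless something else is named; a barrier is counted from the minimum at the reactant end of the path. With that settled, the barrier comes first: from the isopropyl member to the 1-iminoethyl member the barrier in electronic energy above the minimum at the reactant end of the path at ωB97M-V/def2-TZVP//B3LYP-D3(BJ)/def2-SVP in the gas phase goes down by 5.4 kcal/mol, from 62.7 kcal/mol to 57.3 kcal/mol.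

A gap in the barriers tells us nothing yet about the saddle points, and those need inspecting. By bond order is meant the Wiberg bond order in the IAO basis, by charge the IAO charge, at B3LYP-D3(BJ)/def2-SVP. The group stands on N7. The bond to ask about next is C4-N7, and then C4-O1 at the other side of the moving methyl. How long is each at the transition state, and what charge do N7 and C4 carry there? In the optimised structures, the two members are about the same in the C4-O1 distance, the C4-N7 distance, the charge on N7 and the charge on C4, all at the transition state. As for the position along the path, the transition state is central in both members.

One reacting atom remains: O1, which receives C4. What charge does it carry at the saddle point? In the calculation, the charge on O1 at the transition state of the 1-iminoethyl member, -0.54 e, is more positive than that at the transition state of the isopropyl member, -0.57 e.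

Where does each path end? The drawn products, `[H]/N=C(/C)[NH:7][O:1][CH3:4]` and `[CH3:4][O:1][NH:7]C(C)C`, carry no formal charges, and each keeps its group on N7. The reaction energy in electronic energy between the minima at the two ends of the path at ωB97M-V/def2-TZVP//B3LYP-D3(BJ)/def2-SVP in the gas phase for the isopropyl member, -13.5 kcal/mol, is higher than that for the 1-iminoethyl member, -18.9 kcal/mol.

A sceptic still asks what the barriers look like at the level of the geometries themselves. The 1-iminoethyl member comes to a barrier of 56.4 kcal/mol in electronic energy above the minimum at the reactant end of the path at B3LYP-D3(BJ)/def2-SVP in the gas phase for the 1-iminoethyl member. The isopropyl member shows a barrier of 61.2 kcal/mol in electronic energy above the minimum at the reactant end of the path at B3LYP-D3(BJ)/def2-SVP in the gas phase for the isopropyl member.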